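As drawn, the reaction is `C/[C:9]([CH3:5])=[CH:3]/[C:6](C)=[N:7]/c1ccc(F)cc1>>C[C:9](=[CH2:5])/[CH:3]=[C:6](/C)[NH:7]c1ccc(F)cc1`. C9 carries a methyl group and C5, a second methyl group, which bears H5. C3, with its one hydrogen, links C9 to C6. C6 carries another methyl group and is double-bonded to N7, and N7 carries a phenyl ring with fluorine para to it.

The step drawn here, read from left to right, is a [1,5] sigmatropic shift of hydrogen from a methyl group, cis to the imine carbon and facing the lone pair of nitrogen, to the nitrogen of a 1-azadiene, giving a dienamine.

Which bonds must change? H5-C5 breaks and H5-N7 forms. C5-C9 and C3-C6 rise to double bonds, while C9-C3 and C6-N7 drop to single bonds.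

What should this cost? The forecaster expected the step to demand a substantially broken H5-C5 with H5-N7 only partly made. The forecaster reasoned that N7 would be a good hydrogen acceptor because of its lone pair and the polarity of C6-N7. The forecaster thought the methyl groups on C9 and C6 would add a little stabilisation.

And where should the step end? The forecaster judged that trading a carbon-nitrogen double bond for a carbon-carbon double bond would cost energy. It expected the loss of alkene substitution to add to that cost. It thought the conjugation of the amine lone pair would repay only part of it. The product should therefore lie above the reactant.

What follows is electronic energy at ωB97M-V/def2-TZVP on geometries from B3LYP-D3(BJ)/def2-SVP in the gas phase, with each barrier counted from the reactant at its lowest located minimum, wherever nothing else is named.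

How high is the barrier? The calculation gives a 28.7 kcal/mol barrier at ωB97M-V/def2-TZVP//B3LYP-D3(BJ)/def2-SVP in the gas phase, in electronic energy, above the reactant at its lowest located minimum. The blind forecast of 34.0 kcal/mol for the barrier in electronic energy above the reactant at its lowest located minimum at ωB97M-V/def2-TZVP//B3LYP-D3(BJ)/def2-SVP in the gas phase lies 5.3 kcal/mol over the calculated value.

What happens to that figure as the kind of energy changes? Zero-point energy comes in first, with a 25.9 kcal/mol barrier at ωB97M-V/def2-TZVP//B3LYP-D3(BJ)/def2-SVP in the gas phase, in electronic energy with zero-point energy, above the reactant at its lowest located minimum. Enthalpy brings a 25.4 kcal/mol barrier at ωB97M-V/def2-TZVP//B3LYP-D3(BJ)/def2-SVP in the gas phase, in enthalpy, above the reactant at its lowest located minimum. Free energy brings a 26.4 kcal/mol barrier at ωB97M-V/def2-TZVP//B3LYP-D3(BJ)/def2-SVP in the gas phase, in free energy (harmonic, 1 atm), above the reactant at its lowest located minimum. The standard state comes next, and the climb stands at a 26.4 kcal/mol barrier at ωB97M-V/def2-TZVP//B3LYP-D3(BJ)/def2-SVP in the gas phase, in free energy (harmonic, 1 M), above the reactant at its lowest located minimum.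

The treatment of low modes after Grimme places the entropy of each vibration between that of a harmonic oscillator and that of a free rotor, the closer to the rotor the softer the vibration, while zero-point energy and enthalpy stay harmonic. With this treatment the calculation reaches a 26.3 kcal/mol barrier at ωB97M-V/def2-TZVP//B3LYP-D3(BJ)/def2-SVP in the gas phase, in free energy (low modes after Grimme, 1 atm), above the reactant at its lowest located minimum. The standard state then leaves a 26.3 kcal/mol barrier at ωB97M-V/def2-TZVP//B3LYP-D3(BJ)/def2-SVP in the gas phase, in free energy (low modes after Grimme, 1 M), above the reactant at its lowest located minimum.

From where is the climb counted? Back in electronic energy, the other starting point brings a 28.7 kcal/mol barrier at ωB97M-V/def2-TZVP//B3LYP-D3(BJ)/def2-SVP in the gas phase, in electronic energy, above the minimum at the reactant end of the path.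

Where does the step lead? The step carries a 5.1 kcal/mol reaction energy at ωB97M-V/def2-TZVP//B3LYP-D3(BJ)/def2-SVP in the gas phase, in electronic energy, between the reactant and the product, each at its lowest located minimum. Turning to the reaction energy, the blind forecast of 6.0 kcal/mol for the reaction energy in electronic energy between the reactant and the product, each at its lowest located minimum at ωB97M-V/def2-TZVP//B3LYP-D3(BJ)/def2-SVP in the gas phase lies 0.9 kcal/mol over the calculated value and counts as a hit. The path carries a 5.3 kcal/mol reaction energy at ωB97M-V/def2-TZVP//B3LYP-D3(BJ)/def2-SVP in the gas phase, in electronic energy, between the minima at the two ends of the path. The path also has a 3.9 kcal/mol reaction energy at B3LYP-D3(BJ)/def2-SVP in the gas phase, in electronic energy, between the minima at the two ends of the path.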